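`[Cl:3][C:6][Cl:1].CC(C)(c1c(F)c(F)c(F)c(F)c1F)[C:2]#[CH:9]>>CC(C)(c1c(F)c(F)c(F)c(F)c1F)[C:2]1=[CH:9][C:6]1([Cl:3])[Cl:1]`

`[Cl:3][C:6][Cl:1].CC(C)(C(F)(F)F)[C:2]#[CH:9]>>CC(C)(C(F)(F)F)[C:2]1=[CH:9][C:6]1([Cl:3])[Cl:1]`

One class holds both reactions shown: taken from left to right as drawn, either one is an addition of a singlet carbene to an alkyne (a cyclopropene forms).

The single change between the two structures is one group: the pentafluorophenyl member has a pentafluorophenyl ring, six carbon atoms bearing five fluorine atoms, where the trifluoromethyl member has a trifluoromethyl group, one carbon atom bearing three fluorine atoms. In each member this group is bonded to a carbon atom that carries two methyl groups. That carbon atom is bonded to C2 of a terminal alkyne, and the other alkyne carbon, C9, bears a hydrogen atom. On the left-hand side of each reaction stand two separate molecules: this alkyne and a carbene, in which C6 carries Cl1 and Cl3. On the right-hand side stands one molecule, a cyclopropene, whose three-membered ring consists of C2, C9 and C6. The right-hand side has two bonds that the left-hand side has not, C6-C9 and C6-C2, in both members alike. Between C2 and C9 the left-hand side has a triple bond and the right-hand side a double bond. No bond between two atoms is gone. The changed group stands on none of C2, C9 and C6, and next to none of them: on each side of each reaction, the carbon atom with the two methyl groups lies between the group and C2.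

Lower means more negative or less positive, and a lower member is named only where the two differ by more than 1.0 kcal/mol; the same structures, those optimised in the gas phase, are used in both media; one definition serves both members: right-hand side less left-hand side, taken between the separate, relaxed molecules of the two sides; what is compared throughout is the electronic reaction energy at B3LYP-D3(BJ)/def2-SVP.

Taken in the gas phase, the reaction energy is -75.6 kcal/mol in the pentafluorophenyl member's case and -74.4 kcal/mol in the trifluoromethyl member's: the pentafluorophenyl member is lower in reaction energy by 1.2 kcal/mol.

In a conductor-like polarizable continuum model of toluene the pentafluorophenyl member shows a reaction energy of -75.2 kcal/mol, the trifluoromethyl member one of -73.8 kcal/mol: the pentafluorophenyl member is lower in reaction energy by 1.4 kcal/mol.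

Run the trifluoromethyl member's reaction forwards and the pentafluorophenyl member's backwards, on paper: the energy of that exchange is the trifluoromethyl member's reaction energy less the pentafluorophenyl member's.

Putting the conductor-like model of toluene in place of the gas phase shifts the pentafluorophenyl member's reaction energy by +0.4 kcal/mol and the trifluoromethyl member's by +0.6 kcal/mol; with its sign, the difference is +1.2 kcal/mol before and +1.4 kcal/mol after the change, 0.2 kcal/mol apart.

In this class, where 177 pairs of 135 reactions are counted, one reaction energy shifts by 0.3 kcal/mol and a pair's difference by 0.2 kcal/mol (median sizes); in eight pairs out of ten the difference changes by 0.4 kcal/mol at most; ranking is possible in the gas phase for 79 pairs: in the conductor-like model of toluene the ranking comes out the same in 72, opposite in none, too close to call in 7; this pair was itself counted.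

If a further pair from the class is to be judged, take the difference as it stands in the gas phase and use that value in the conductor-like model of toluene: eight pairs out of ten stay within 0.4 kcal/mol; in 72 of the 79 ranked pairs the lower member stays the same; single reaction energies are shifted more, but less than twice as much: 0.3 kcal/mol against 0.2 kcal/mol in the median; the counts compare one setting with the other and give no verdict on the continuum model.

This pair's own difference changes by 0.2 kcal/mol between the two settings, within the rule's 0.4 kcal/mol; in the gas phase as in the conductor-like model of toluene, the lower reaction energy belongs to the pentafluorophenyl member.

How often such an estimate holds was counted on some computed cases of the class; for further cases it may hold less often.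

The gas-phase reaction energies are better taken from ωB97M-V/def2-TZVP, which on the same geometries gives -69.3 kcal/mol for the pentafluorophenyl member and -68.4 kcal/mol for the trifluoromethyl member.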